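The groups on and next to the reacting atoms can be read off the reaction as drawn: `[CH2:9]=[N+:3]=[N-:7].CC(=O)[C:8]1=[CH:6]C(=O)C=CC1=O>>CC(=O)[C@@:8]12C(=O)C=CC(=O)[C@@H:6]1[CH2:9][N:3]=[N:7]2`. As drawn, from left to right, this step is a 1,3-dipolar cycloaddition of a diazo compound to an alkene. The diazo compound, `[CH2:9]=[N+:3]=[N-:7]`, is diazomethane, a chain of three atoms: the methylene carbon C9, which bears two hydrogens; the central nitrogen N3, with a formal positive charge; and the terminal nitrogen N7, with a formal negative charge. The alkene, `CC(=O)[C:8]1=[CH:6]C(=O)C=CC1=O`, is an acetyl-substituted benzoquinone: a six-membered carbon ring with two ring carbonyl groups and two ring carbon-carbon double bonds. The reacting double bond is C6-C8. C8 bears the acetyl group and is bonded to one ring carbonyl carbon. C6 bears one hydrogen and is bonded to the other ring carbonyl carbon. The second ring double bond stands between the two ring carbonyl carbons, and each of its carbons bears one hydrogen. The new bond C9-C6 links the methylene end of the diazo compound to the hydrogen-bearing alkene carbon, and the new bond N7-C8 links the terminal nitrogen to the acetyl-bearing alkene carbon. C9-N3 drops to a single bond. C6-C8 drops to a single bond. The product carries a new ring of C8, C6, C9, N3 and N7, fused to the six-membered ring, with N3 and N7 doubly bonded and free of formal charge. C8 now bears the acetyl group and N7, C6 keeps its hydrogen and bears C9, and C9 is a methylene group between C6 and N3. Both barriers are electronic energies in the gas phase, counted from the complex of the two partners, on geometries from B3LYP-D3(BJ)/def2-SVP. From the separated molecules this step's barrier at B3LYP-D3(BJ)/def2-SVP reads -2.9 kcal/mol: the minus sign means that the saddle point lies below them; they first bind to a complex 8.8 kcal/mol below them, and from that complex the barriers here are counted. The depth of the complex is no sharp number here: in a double-zeta basis close partners borrow each other's basis functions, and that lowers both the complex and the transition state by a few kcal/mol against the separated molecules. This step's barrier reads 5.9 kcal/mol at B3LYP-D3(BJ)/def2-SVP and 6.4 kcal/mol at B3LYP-D3(BJ)/def2-TZVP, a move by +0.5 kcal/mol. In its class, 674 steps computed alike, the same change comes to +1.0 kcal/mol in the median and to between +0.4 kcal/mol and +1.7 kcal/mol in eight of ten: this step lies inside that span. For a next step of this class computed alike: add the class's median to the barrier at B3LYP-D3(BJ)/def2-SVP and allow for 0.7 kcal/mol: in eight of ten or more of these steps the sum lay that near the barrier at B3LYP-D3(BJ)/def2-TZVP. For this step the sum is 6.9 kcal/mol and the barrier at B3LYP-D3(BJ)/def2-TZVP 6.4 kcal/mol: 0.5 kcal/mol apart, within the allowance; without the median added the miss is 0.5 kcal/mol; this step is itself among the 674 steps counted.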